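Which bonds have to be made and broken in `CCC(=O)[C@H:7]([CH:8]=[CH2:1])[N+:2](C)(C)[O-:3]>>CCC(=O)/[CH:7]=[CH:8]\[CH2:1][O:3][N:2](C)C`? C1-O3 has to form, and C7-N2 has to break. The step drawn here, read from left to right, is a [2,3]-Meisenheimer rearrangement of an allylic amine oxide. What is the reactant? Start at C7, a stereocentre in `[CH2:1]=[CH:8][C@@H:7](C(=O)CC)[N+:2](C)(C)[O-:3]`, which carries one hydrogen and three substituents: the nitrogen N2, the vinyl carbon C8, and the carbonyl carbon of a ketone with an ethyl group on its other side. N2 bears two methyl groups and the oxygen O3, and you draw N2 with a positive formal charge and O3 with a negative one. C8 is double-bonded to the terminal methylene carbon C1. And the product? In `CCC(=O)/[CH:7]=[CH:8]\[CH2:1][O:3][N:2](C)C` the formal charges are gone: O3 links N2 to C1, and N2 is a neutral nitrogen with two methyl groups. C1-C8 drops to a single bond, and C8-C7 rises to a double bond. Where does the ketone stand? As drawn, its carbonyl carbon and C1 lie on the same side of that double bond, the Z arrangement, and C7 is no longer a stereocentre. A solvent model enters by single points alone, on the geometries optimised in the gas phase; all barriers rest on electronic energies from B3LYP-D3(BJ)/def2-SVP; as its zero a barrier has the reactant at its lowest located minimum. The barrier of this step is 10.8 kcal/mol in the gas phase, 10.9 kcal/mol in a conductor-like polarizable continuum model of toluene; the shift with the change of medium is +0.1 kcal/mol. Across the 91 steps counted in this class, this change of medium moves the barrier by +2.4 kcal/mol in the median; +1.1 kcal/mol to +3.1 kcal/mol covers eight of ten steps; this step, itself counted, lies below that span. If a further step of this class is in question, the estimate of the barrier in the conductor-like model of toluene is the value in the gas phase plus 2.4 kcal/mol; the margin that goes with the estimate is 1.3 kcal/mol (so far does the span reach from its median); the margin speaks of the shift alone and leaves open whether the continuum model is right; more than half of the median shift is margin here (1.3 kcal/mol of 2.4 kcal/mol): the direction carries to a further step, the size much less so. Taking this step as the case, 10.8 kcal/mol plus 2.4 kcal/mol is 13.2 kcal/mol; the barrier computed in the conductor-like model of toluene is 10.9 kcal/mol, and that leaves 2.3 kcal/mol, outside the margin; the barrier in the gas phase, left as it is, lies 0.1 kcal/mol from the value computed in the conductor-like model of toluene: nearer than the rule's estimate. This step's gas-phase barrier is better taken from ωB97M-V/def2-TZVP, which on the same geometries gives 18.5 kcal/mol.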